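Two bonds have to be made, and we read them off the board, `c1ccc([N+:4](=[CH2:6])[O-:5])cc1.CC[C:8]#[CH:9]>>CC[C:8]1=[CH:9][O:5][N:4](c2ccccc2)[CH2:6]1`: C6-C8 and O5-C9. C6 is the methylene end of the C6-N4 double bond, O5 is the oxygen on N4, and C8 and C9 are the two ends of the triple bond. The phenyl group stands on N4, the ethyl group stands on C8, and C9 carries a hydrogen. Nothing drawn comes apart outright: C6-N4 drops to a single bond, and C8-C9 ends as a double bond. The new ring holds five atoms, N4, O5, C9, C8 and C6. The step drawn here, read from left to right, is a 1,3-dipolar cycloaddition of a nitrone to an alkyne.

Now we turn to the saddle point on the way there, where the reacting atoms form a ring of five atoms. We have it, and the minima on both sides, as optimised at B3LYP-D3(BJ)/def2-SVP; every other level we look at is a single point on those geometries. Here the level is B3LYP-D3(BJ)/def2-SVP in the gas phase, energies are told in electronic energy and a barrier is measured from the separated molecules, save where something else is named. How high is the barrier at the geometry's own level? How far does the number shift at each of the others, and in which direction? And what does the reaction energy come to at each of them?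

We take the shifts one level at a time, in the order of their names. Set against B3LYP-D3(BJ)/def2-SVP, B3LYP/6-31G(d)//B3LYP-D3(BJ)/def2-SVP raises the barrier, counted from the separated molecules, by 5.7 kcal/mol; both barriers are in electronic energy in the gas phase. The next two levels share a functional and differ in basis set. Set against B3LYP-D3(BJ)/def2-SVP, M06-2X/6-311+G(d,p)//B3LYP-D3(BJ)/def2-SVP raises the barrier, counted from the separated molecules, by 4.9 kcal/mol; both barriers are in electronic energy in the gas phase. With the other basis set, set against B3LYP-D3(BJ)/def2-SVP, M06-2X/def2-TZVP//B3LYP-D3(BJ)/def2-SVP raises the barrier, counted from the separated molecules, by 6.2 kcal/mol; both barriers are in electronic energy in the gas phase. Two levels remain on the board. Set against B3LYP-D3(BJ)/def2-SVP, PBE0-D3(BJ)/def2-TZVP//B3LYP-D3(BJ)/def2-SVP raises the barrier, counted from the separated molecules, by 2.3 kcal/mol; both barriers are in electronic energy in the gas phase. For the final one, set against B3LYP-D3(BJ)/def2-SVP, ωB97X-D/def2-SVP//B3LYP-D3(BJ)/def2-SVP raises the barrier, counted from the separated molecules, by 2.8 kcal/mol; both barriers are in electronic energy in the gas phase.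

And the barriers themselves? We write them in the same order, with the geometry's own level at the head. With the saddle point and the minima on both sides kept as optimised at B3LYP-D3(BJ)/def2-SVP, the barrier in electronic energy above the separated molecules in the gas phase comes to 6.9 kcal/mol at B3LYP-D3(BJ)/def2-SVP, 12.6 kcal/mol at B3LYP/6-31G(d), 11.8 kcal/mol at M06-2X/6-311+G(d,p), 13.1 kcal/mol at M06-2X/def2-TZVP, 9.2 kcal/mol at PBE0-D3(BJ)/def2-TZVP and 9.7 kcal/mol at ωB97X-D/def2-SVP.

Now the product side. What does the whole step come to, from the two separate molecules to the ring? At the head of this column stands a -53.5 kcal/mol reaction energy at B3LYP-D3(BJ)/def2-SVP in the gas phase, in electronic energy, between the separate, relaxed molecules of the two sides. Beneath it we write a -47.8 kcal/mol reaction energy at B3LYP/6-31G(d)//B3LYP-D3(BJ)/def2-SVP in the gas phase, in electronic energy, between the separate, relaxed molecules of the two sides. The next two entries are a -50.7 kcal/mol reaction energy at M06-2X/6-311+G(d,p)//B3LYP-D3(BJ)/def2-SVP in the gas phase, in electronic energy, between the separate, relaxed molecules of the two sides and a -50.1 kcal/mol reaction energy at M06-2X/def2-TZVP//B3LYP-D3(BJ)/def2-SVP in the gas phase, in electronic energy, between the separate, relaxed molecules of the two sides. Then we note a -54.7 kcal/mol reaction energy at PBE0-D3(BJ)/def2-TZVP//B3LYP-D3(BJ)/def2-SVP in the gas phase, in electronic energy, between the separate, relaxed molecules of the two sides. The column closes with a -58.7 kcal/mol reaction energy at ωB97X-D/def2-SVP//B3LYP-D3(BJ)/def2-SVP in the gas phase, in electronic energy, between the separate, relaxed molecules of the two sides.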